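How far can somebody get with this step by looking at the structures alone?

Let us begin with what the forecaster could see, and what it could not. It had the structures of both sides, the bonds that change, the level and the medium. It had no number of the calculation, so every word it wrote came from reading the drawing. Here is the step that lay in front of it: `CCC[C:1](=[CH2:9])[O:8][B:2](C)C.[CH2:4]=[O:3]>>CCC[C:1]([CH2:9][CH2:4][O:3][B:2](C)C)=[O:8]`. As drawn, from left to right, this step is an aldol addition of a boron enolate to an aldehyde over a ring of six in which boron passes from the enolate's oxygen to the aldehyde's. Partner A is `[CH2:9]=[C:1](CCC)[O:8][B:2](C)C`, which bears C1, B2, O8 and C9, and partner B is `[CH2:4]=[O:3]`, which bears O3 and C4.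

Read the drawing slowly with me. C9 is the methylene end of partner A, joined to C1 by a double bond. C1 carries the propyl chain and O8, and O8 carries B2 with its two methyl groups. Two bonds form, C9-C4 and B2-O3, and O8-B2 breaks. On the way to the product, C1-O8 rises to a double bond, while C9-C1 and O3-C4 each drop to a single bond.

Now follow the forecaster's reasoning. The forecaster mistook partner B for the most electrophilic carbonyl compound possible, though formaldehyde holds that place only among simple aldehydes and ketones. It thought that the terminal methylene at C9 would meet minimal resistance on its way to C4. The forecaster judged that the dimethylboron group was a fairly strong acceptor, and that coordination of O3 to B2 would be strongly stabilizing. It expected a strongly exothermic step through a cyclic transition state. The forecaster concluded that the barrier would be low and that the transition state would be early. At that transition state B2-O3 should be well formed, and C9-C4 should still be long.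

Now we can open the calculation and take it one question at a time. What follows is electronic energy at ωB97X-D/def2-TZVP on geometries from B3LYP-D3(BJ)/def2-SVP in the gas phase wherever nothing else is named, with each barrier counted from the separated molecules. Start with the height of the climb, for which you will meet two figures. The calculation gives a 3.3 kcal/mol barrier in electronic energy above the separated molecules at ωB97X-D/6-311+G(d,p)//B3LYP-D3(BJ)/def2-SVP in the gas phase. It also gives a 3.3 kcal/mol barrier in electronic energy above the separated molecules at ωB97X-D/def2-TZVP//B3LYP-D3(BJ)/def2-SVP in the gas phase. The blind forecast of 7.0 kcal/mol for the barrier in electronic energy above the separated molecules at ωB97X-D/def2-TZVP//B3LYP-D3(BJ)/def2-SVP in the gas phase was 3.7 kcal/mol too high. Over the whole step there stands a reaction energy of -35.3 kcal/mol in electronic energy between the separate, relaxed molecules of the two sides at ωB97X-D/def2-TZVP//B3LYP-D3(BJ)/def2-SVP in the gas phase.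

Next, look at the geometry of the saddle point, beginning with the new carbon-carbon contact. The optimised structure has a C9-C4 distance of 2.69 Å at the transition state. The forecast of 2.25 Å for C9-C4 was 0.44 Å too short. For comparison, the path ends with a C9-C4 distance of 1.52 Å at the product end of the path.

Turn now to the boron end of the ring. Here the structure shows a B2-O3 distance of 1.70 Å at the transition state. The forecast of 1.70 Å for B2-O3 was exactly right, which counts as a hit. The path ends with a B2-O3 distance of 1.37 Å at the product end of the path. The bond that breaks starts with an O8-B2 distance of 1.38 Å at the reactant end of the path and arrives at an O8-B2 distance of 1.47 Å at the transition state. B2-O3 at the transition state, 1.70 Å, is longer than O8-B2, 1.47 Å.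

What does it cost to bring the partners into this geometry? Partner A needs 22.0 kcal/mol of electronic energy to distort partner A into its transition-state shape at B3LYP-D3(BJ)/def2-SVP in the gas phase. Partner B needs 1.6 kcal/mol of electronic energy to distort partner B into its transition-state shape at B3LYP-D3(BJ)/def2-SVP in the gas phase. Against these two costs stands an electronic interaction energy of -26.3 kcal/mol between the two distorted partners at the transition state at B3LYP-D3(BJ)/def2-SVP in the gas phase.

One question remains, and that is how far each bond has come. For this, the bond orders are of Wiberg's kind, in the IAO basis and the charges are IAO charges, at B3LYP-D3(BJ)/def2-SVP. The two new bonds appear as C9-C4 with a bond order of 0.13 at the transition state and B2-O3 with a bond order of 0.54. The bond that breaks appears as O8-B2 with a bond order of 0.87. The remaining bonds of the ring appear as C1-O8 with a bond order of 1.16, C9-C1 with a bond order of 1.66 and O3-C4 with a bond order of 1.71. Set each of the three drawn changes against its own full course. C9-C4 has made 12% of its change in bond order. B2-O3 has made 42% of its change in bond order. O8-B2 has made 24% of its change in bond order. B2-O3 is further along than C9-C4 at the transition state. On average the three forming and breaking bonds stand at 26% of their change in bond order at the transition state. The blind forecast that the transition state would be early holds: the transition state is early.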